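Look first at what sits around the reacting atoms. In `O=c1[cH:4][cH:8][cH:1][cH:6]o1` the ring oxygen sits on C6 and the carbonyl carbon sits on C4, with C1 and C8 between them. In `[CH:3]#[C:5]c1ccco1` the furan ring sits on C5 of the triple bond, and C3 at its other end carries one hydrogen. Here is the step, read from left to right: `O=c1o[cH:6][cH:1][cH:8][cH:4]1.c1coc([C:5]#[CH:3])c1>>O=C1O[C@H:6]2[CH:1]=[CH:8][C@@H:4]1[CH:3]=[C:5]2c1ccco1`. As drawn, from left to right, this step is a Diels-Alder reaction of a 2-pyrone with an alkyne. Which bonds change? Two bonds form, C4-C3 and C6-C5, and C8-C1 gains double-bond character, while C3-C5 drops from a triple to a double bond and C4-C8 and C1-C6 become single bonds.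

How high should the climb be? Suppose you have only the structures, as the forecaster did. The forecaster reasoned that bending the planar ring into a boat would cost a good deal of distortion energy. It thought that the furan-bearing alkyne would offer a reasonable but not strong polar match. The forecaster assumed that the linear alkyne would also have to bend. It concluded that these costs would push the barrier up. For the overall energy change, the forecaster reasoned that trading two pi bonds for two sigma bonds should release energy. It argued that the lost delocalization in the ring and the bridged product would temper that gain.

Now you need a convention: unless something else is named, an energy here is an electronic energy at ωB97M-V/def2-TZVP on geometries from B3LYP-D3(BJ)/def2-SVP in the gas phase, and a barrier is counted from the separated molecules. How high is the climb, then? The calculation arrives at a 21.8 kcal/mol barrier in electronic energy above the separated molecules at ωB97M-V/def2-TZVP//B3LYP-D3(BJ)/def2-SVP in the gas phase. The blind forecast of 28.0 kcal/mol for the barrier in electronic energy above the separated molecules at ωB97M-V/def2-TZVP//B3LYP-D3(BJ)/def2-SVP in the gas phase came out 6.2 kcal/mol too high.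

From where do you count? Start from the complex of the two partners, and you have a 27.3 kcal/mol barrier in electronic energy above the complex of the two partners at ωB97M-V/def2-TZVP//B3LYP-D3(BJ)/def2-SVP in the gas phase. How far apart do the two zeros lie on the level of the geometries? Counted from the complex of the two partners the barrier in electronic energy at B3LYP-D3(BJ)/def2-SVP in the gas phase is 6.9 kcal/mol higher than counted from the separated molecules. Keep basis-set superposition in mind: with a double-zeta basis, partners that sit close use each other's basis functions, so the complex and the saddle point both come out a few kcal/mol too low relative to the separated molecules.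

Now keep the geometries and change the method. Side by side, the barrier in electronic energy above the separated molecules in the gas phase, always with the saddle point and the minima on both sides as optimised at B3LYP-D3(BJ)/def2-SVP, comes to 17.5 kcal/mol at B3LYP-D3(BJ)/def2-SVP, 25.4 kcal/mol at B3LYP/6-31G(d), 21.2 kcal/mol at ωB97X-D/def2-SVP, 24.7 kcal/mol at ωB97X-D/def2-TZVP and 21.8 kcal/mol at ωB97M-V/def2-TZVP. Take the shifts one at a time. To begin with, set against B3LYP-D3(BJ)/def2-SVP, B3LYP/6-31G(d)//B3LYP-D3(BJ)/def2-SVP raises the barrier, counted from the separated molecules, by 7.9 kcal/mol, both in electronic energy in the gas phase. Next, set against B3LYP-D3(BJ)/def2-SVP, ωB97X-D/def2-SVP//B3LYP-D3(BJ)/def2-SVP raises the barrier, counted from the separated molecules, by 3.7 kcal/mol, both in electronic energy in the gas phase. Then, set against B3LYP-D3(BJ)/def2-SVP, ωB97X-D/def2-TZVP//B3LYP-D3(BJ)/def2-SVP raises the barrier, counted from the separated molecules, by 7.2 kcal/mol, both in electronic energy in the gas phase.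

What does a continuum medium do to the count? Going from the gas phase to a conductor-like polarizable continuum model of acetonitrile at B3LYP-D3(BJ)/def2-SVP, in electronic energy, raises the barrier, counted from the separated molecules, by 1.7 kcal/mol. With the second model, going from the gas phase to the SMD (solvation model based on density) continuum model of acetonitrile at B3LYP-D3(BJ)/def2-SVP, in electronic energy, raises the barrier, counted from the separated molecules, by 1.2 kcal/mol. For the other solvent, going from the gas phase to a conductor-like polarizable continuum model of toluene at B3LYP-D3(BJ)/def2-SVP, in electronic energy, moves the barrier, counted from the separated molecules, by 0.9 kcal/mol, which counts as about the same. With its second model, going from the gas phase to the SMD (solvation model based on density) continuum model of toluene at B3LYP-D3(BJ)/def2-SVP, in electronic energy, moves the barrier, counted from the separated molecules, by 0.9 kcal/mol, which counts as about the same.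

Where does the step lead? The path ends with a reaction energy of -35.1 kcal/mol in electronic energy between the minima at the two ends of the path at ωB97M-V/def2-TZVP//B3LYP-D3(BJ)/def2-SVP in the gas phase. The geometry's own method gives a reaction energy of -31.8 kcal/mol in electronic energy between the minima at the two ends of the path at B3LYP-D3(BJ)/def2-SVP in the gas phase. The separated sides give a reaction energy of -41.7 kcal/mol in electronic energy between the separate, relaxed molecules of the two sides at ωB97M-V/def2-TZVP//B3LYP-D3(BJ)/def2-SVP in the gas phase. The blind forecast of -22.0 kcal/mol for the reaction energy in electronic energy between the separate, relaxed molecules of the two sides at ωB97M-V/def2-TZVP//B3LYP-D3(BJ)/def2-SVP in the gas phase came out 19.7 kcal/mol too high.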